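What exactly has to happen to the bonds? In `CC(C)[C:4]1=[CH:8][C:1](=O)[C@H:2]1Cl>>CC(C)/[C:4]([CH:8]=[C:1]=O)=[CH:2]/Cl`, C1-C2 breaks, and that is the one bond lost outright. No pair of atoms that stood apart in the reactant ends up joined, so what has to be made is made on bonds that already exist. C1-C8 rises to a double bond. C4-C2 rises to a double bond. C8-C4 drops to a single bond.

Next, what sits on which atom has to be read off. C1 carries the oxygen on both sides of the arrow. C2 carries the chlorine and one hydrogen, C8 carries one hydrogen, and C4 carries the isopropyl group. The reactant is drawn with a ring of four carbon atoms, and the other side of the arrow has no ring. The oxygen is doubly bonded to C1 on both sides, so C1 ends with two double bonds, one to the oxygen and one to C8.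

As drawn, from left to right, this step is an electrocyclic ring opening of a cyclobutenone to a vinylketene.

A drawing of the two ends leaves several things open. Does the path run in a single stage or in several? How high is its top? Where on the stretch of changing bonds does the transition state lie? And where does the product end stand against the reactant end?

Two conventions have to be fixed before any of this can be answered. For the numbers that now come, barriers are counted from the minimum at the reactant end of the path; unless something else is named they are given in electronic energy, in the gas phase, at B3LYP-D3(BJ)/def2-SVP. Likewise, by bond order is meant the Wiberg bond order in the IAO basis, by charge the IAO charge.

The bond to watch on the way is C1-C2, the one that breaks. Near the start of the stretch, how long is it and where does the energy stand? At 1% of the stretch of the path in which the bonds change the electronic energy at B3LYP-D3(BJ)/def2-SVP in the gas phase is 11.2 kcal/mol above the minimum at the reactant end of the path, with C1-C2 at 1.66 Å (bond order 0.85).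

The number of stages has to be settled next. The path has a single stage.

How high, then, is the top of that path? The calculation has a barrier of 33.3 kcal/mol in electronic energy above the minimum at the reactant end of the path at B3LYP-D3(BJ)/def2-SVP in the gas phase. Beside it stands a barrier of 35.3 kcal/mol in electronic energy above the minimum at the reactant end of the path at ωB97M-V/def2-TZVP//B3LYP-D3(BJ)/def2-SVP in the gas phase.

A height alone does not place the top on the stretch, so the position has to be asked for separately. Where does the breaking bond pass the midpoint of its change? C1-C2 reaches half of its change at 49% of the stretch of the path in which the bonds change.

And the transition state, where is it? The transition state lies at 58% of that stretch. Judged by how far the bond changes have come, the transition state is late.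

What remains to be checked is the molecule at that top, with the distance between C1 and C2 as the thing to look at. At 58% of the stretch of the path in which the bonds change the electronic energy at B3LYP-D3(BJ)/def2-SVP in the gas phase is 33.3 kcal/mol above the minimum at the reactant end of the path, with C1-C2 at 2.17 Å (bond order 0.38).

At 58% of that stretch the path is not yet at its end: the energy there lies 36.5 kcal/mol above the minimum at the product end of the path.

For the whole step the calculation gives a reaction energy of -3.2 kcal/mol in electronic energy between the minima at the two ends of the path at B3LYP-D3(BJ)/def2-SVP in the gas phase.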